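How do the two ring closures open to the azide `COC(=O)CN=[N+]=[N-]` and the alkyne `C#Cc1ccco1` compare in their barriers, and what can be said about their transition states?

Start with what the drawings show. The azide, labelled `COC(=O)C[N:2]=[N+:8]=[N-:1]`, has three nitrogens in a chain. N2 carries a methylene group, and that methylene is bonded to the ester group. N8 in the middle bears a formal positive charge, and the terminal N1 bears a formal negative charge and no substituent. In the alkyne, labelled `c1coc([C:5]#[CH:3])c1`, C5 is bonded to the furan ring at the ring carbon next to the oxygen, and C3 carries a hydrogen atom and nothing else. Each end of the azide chain can meet either end of the triple bond, and that gives a fork.

One branch is drawn as `COC(=O)C[N:2]=[N+:8]=[N-:1].c1coc([C:5]#[CH:3])c1>>COC(=O)C[n:2]1[n:8][n:1][c:5](-c2ccco2)[cH:3]1`. On this substituted carbon at terminal nitrogen path, the new bonds are N2-C3 and N1-C5, and the product is `COC(=O)Cn1cc(-c2ccco2)nn1`. The other branch is drawn as `COC(=O)C[N:2]=[N+:8]=[N-:1].c1coc([C:5]#[CH:3])c1>>COC(=O)C[n:2]1[n:8][n:1][cH:3][c:5]1-c1ccco1`. On this substituted carbon at substituted nitrogen path, the new bonds are N2-C5 and N1-C3, and the product is `COC(=O)C[n:2]1[n:8][n:1][cH:3][c:5]1-c1ccco1`. Two bonds form on each path, and each product holds a new ring of five atoms built from N2, N8, N1, C3 and C5. The two products differ in the order of these ring atoms. In the product of the substituted carbon at terminal nitrogen path, C3 lies between N2 and C5, and the furan ring and the ester methylene stand on ring atoms that are not neighbours. In the product of the substituted carbon at substituted nitrogen path, N2 and C5 are bonded to each other, and the two groups stand on neighbouring ring atoms.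

The forecaster reasoned that the ester methylene would make the azide somewhat poor in electrons and that N1 would be its accepting end. It reasoned that the furan ring would make C3 the richest alkyne carbon, and that matching C3 with N1 should point to the substituted carbon at substituted nitrogen path. The forecaster argued that the same path would bear a small cost from the furan ring beside the ester methylene, and that the other path would escape it by keeping the groups apart. The forecaster judged that these two effects would pull in opposite directions, and that the relief of keeping the groups apart would outweigh the weak matching. The forecaster expected that the two barriers would lie essentially together, with the substituted carbon at terminal nitrogen path very slightly lower.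

Unless something else is named, an energy here is an electronic energy at ωB97M-V/def2-TZVP on geometries from B3LYP-D3(BJ)/def2-SVP in the gas phase and a barrier is counted from the separated molecules. The blind forecast that the two barriers would come out about the same does not hold: the barrier in electronic energy above the separated molecules at ωB97M-V/def2-TZVP//B3LYP-D3(BJ)/def2-SVP in the gas phase on the substituted carbon at substituted nitrogen path, 17.0 kcal/mol, is lower than that on the substituted carbon at terminal nitrogen path, 18.3 kcal/mol. Turning to the size of the gap, the blind forecast of 0.6 kcal/mol for the gap between the two barriers in electronic energy above the separated molecules at ωB97M-V/def2-TZVP//B3LYP-D3(BJ)/def2-SVP in the gas phase came out 0.7 kcal/mol too small.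

The substituted carbon at substituted nitrogen path is favoured over the substituted carbon at terminal nitrogen path, of the paths computed. In the calculation, the barrier in electronic energy above the separated molecules at ωB97M-V/def2-TZVP//B3LYP-D3(BJ)/def2-SVP in the gas phase of the substituted carbon at terminal nitrogen path lies 1.3 kcal/mol above that of the substituted carbon at substituted nitrogen path.

What remains is the comparison of the two transition states themselves. By bond order is meant the Wiberg bond order in the IAO basis, by charge the IAO charge, at B3LYP-D3(BJ)/def2-SVP. The transition state is early in both paths. The reacting atoms of the substituted carbon at substituted nitrogen path form a ring of five atoms at its transition state. Inside each transition state, the two forming bonds can be set against each other: at the transition state of the substituted carbon at terminal nitrogen path, N2-C3 and N1-C5 are about equally far along, and at the transition state of the substituted carbon at substituted nitrogen path, N1-C3 and N2-C5 are about equally far along. The two paths are about the same in the mean share of their change in bond order that the two forming bonds have made, the charge on N2, the charge on N1 and the synchronicity, all at the transition state.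

The alkyne carbons are the place to read the two paths side by side. The calculation has them as C3 with a charge of -0.18 e at the transition state of the substituted carbon at terminal nitrogen path and C5 with a charge of -0.06 e. The same two atoms appear as C3 with a charge of -0.20 e at the transition state of the substituted carbon at substituted nitrogen path and C5 with a charge of -0.03 e.

Between the two products, the reaction energy in electronic energy between the separate, relaxed molecules of the two sides at ωB97M-V/def2-TZVP//B3LYP-D3(BJ)/def2-SVP in the gas phase on the substituted carbon at substituted nitrogen path, -76.1 kcal/mol, and that on the substituted carbon at terminal nitrogen path, -76.2 kcal/mol, are about the same. The level of the geometries has its own pair of barriers, and there the barrier in electronic energy above the separated molecules at B3LYP-D3(BJ)/def2-SVP in the gas phase on the substituted carbon at terminal nitrogen path, 12.8 kcal/mol, is higher than that on the substituted carbon at substituted nitrogen path, 10.5 kcal/mol.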